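Exam question: in `C/[N:6]=[CH:7]\O.C[CH2:2][CH3:8]>>C[CH:2]=[CH2:8].C[NH:6][CH2:7]O`, which bonds change, and what margin does the barrier of a further step of this class call for? H2-C7 and H8-N6 have to be made; C2-H2 and C8-H8 have to be broken. This step is classed by the bonds that change in it: a carbon-hydrogen bond forms, a hydrogen-nitrogen bond forms, two carbon-hydrogen bonds break, a carbon-carbon single bond becomes a double bond and a carbon-nitrogen double bond becomes a single bond; the other members are steps that start from two molecules, taken from a public data set and computed anew, that share this pattern. The sorting looks at the changing bonds and at which of them share an atom, at nothing beyond in the molecules; the members hold up to 9 non-hydrogen atoms. One molecule, `C/[N:6]=[CH:7]\O`, carries a methyl group on N6 and, on C7, a hydroxy group and one hydrogen, with N6 and C7 joined by a double bond. The other molecule, `C[CH2:2][CH3:8]`, is propane: C2 is its central carbon, bearing H2, a second hydrogen and a methyl group, and C8 is a terminal carbon bearing H8 and two further hydrogens. H2 and H8 stand on neighbouring carbons, and their two new partners, C7 and N6, are neighbours too. At the saddle point the reacting atoms H2, C2, C8, H8, N6 and C7 form a ring of six atoms. In the product `[CH2:8]=[CH:2]C`, C2-C8 rises to a double bond; C2 now bears the methyl group and one hydrogen, and C8 bears two hydrogens. In the product `C[NH:6][CH2:7]O`, C7-N6 drops to a single bond; N6 now bears the methyl group and the former H8, and C7 bears the hydroxy group, the former H2 and a second hydrogen. Measured from the separated molecules, the two barriers share one level, B3LYP-D3(BJ)/def2-SVP in the gas phase, which also gave geometries and harmonic frequencies; in this class two molecules meet at the saddle point. Zero-point energy is what a molecule's vibrations keep at absolute zero; a barrier takes in its change from starting point to saddle point. This step's barrier: 52.4 kcal/mol in electronic energy, 49.1 kcal/mol with zero-point energy; the correction is -3.3 kcal/mol. Four in five of 43 counted steps of the class show a correction from -3.8 kcal/mol to -2.5 kcal/mol, median -3.1 kcal/mol; this step's correction lies inside that range. For a further step of the class: its electronic barrier less 3.1 kcal/mol, margin 0.7 kcal/mol: enough in at least four of five counted steps. 52.4 kcal/mol less 3.1 kcal/mol leaves 49.3 kcal/mol; computed: 49.1 kcal/mol; the gap, 0.2 kcal/mol, lies inside the margin. With the geometries unchanged, a better level, ωB97M-V/def2-TZVP, gives this step an electronic barrier of 60.9 kcal/mol.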